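`C#[C:6][O:4][CH2:9][O:7]C`

An ethynyl group sits on O4 and a methyl group sits on O7 in the step `C#[C:6][O:4][CH2:9][O:7]C>>[O:4]=[CH2:9].C#[C:6][O:7]C`. By its class are meant the steps of two public data sets, computed anew, that share its pattern of bonds formed, broken and changed in order between the same elements. The reactant, `C#[C:6][O:4][CH2:9][O:7]C`, is an open chain of six heavy atoms: the terminal alkyne carbon with its hydrogen atom, then C6, O4, C9, O7 and the methyl carbon. C6 is the inner carbon of the triple bond and carries O4 as its one further neighbour. C9 is a methylene carbon with two hydrogen atoms, and it stands between the two oxygen atoms. O4 and O7 each carry two single bonds, and O4 links the alkyne carbon C6 to C9, while O7 links C9 to the methyl carbon. No atom of the reactant carries a formal charge.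

Four bonds change in this step, and all of them lie among C6, O4, C9 and O7. The C9-O7 bond breaks and the O7-C6 bond forms, so the methoxy group passes from C9 to C6. The O4-C6 bond breaks, and C9-O4 rises to a double bond. Two bonds thus break, one forms, and a fourth changes its order. At the saddle point the reacting atoms form a ring of four atoms. The triple bond, the oxygen-methyl bond and the hydrogen atoms stay as drawn in the reactant, and no hydrogen atom moves. Two molecules leave the step: formaldehyde, `C=O`, with its new carbon-oxygen double bond, and methyl ethynyl ether, `C#[C:6][O:7]C`, in which C6 now bears the methoxy group.

Gas phase, electronic energies, barriers from the minimum at the reactant end of the path; the geometries come from B3LYP-D3(BJ)/def2-SVP. Between B3LYP/def2-SVP and B3LYP-D3(BJ)/def2-SVP this step's barrier moves by -0.3 kcal/mol: from 69.6 kcal/mol to 69.3 kcal/mol. Eight of ten of the 112 steps of its class computed alike show a move between -1.5 kcal/mol and -0.1 kcal/mol, with a median of -0.7 kcal/mol: this step lies inside that span. The barrier at B3LYP/def2-SVP with the class's median added came within 0.8 kcal/mol of the barrier at B3LYP-D3(BJ)/def2-SVP in eight of ten or more of these steps: allow for as much on a next step of the class. This step's own sum, 68.9 kcal/mol, misses its barrier at B3LYP-D3(BJ)/def2-SVP by 0.4 kcal/mol: within the allowance; without the median added the miss is 0.3 kcal/mol; this step is itself among the 112 steps counted.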